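`c1(C(=O)OCC)c(=O)[nH]c(c(c1[O:4][C@@H:6]1[C@@H:1]([CH3:5])[C@@H:9]([CH2:3][CH2:2][CH2:8]1)[CH3:7])CC)C`

The molecule holds a pyridinone ring and a cyclohexane ring, joined by an ether bridge in which O4 links a carbon of the pyridinone to C6 of the cyclohexane. `c1(C(=O)OCC)c(=O)[nH]c(c(c1[O:4][C@@H:6]1[C@@H:1]([CH3:5])[C@@H:9]([CH2:3][CH2:2][CH2:8]1)[CH3:7])CC)C` Around the pyridinone, an ethyl ester sits on the carbon beside the carbonyl, the ether oxygen comes next, then an ethyl group, then a methyl group on the carbon bonded to the ring nitrogen, which bears a hydrogen. The moving part is the cyclohexane, C6-C8-C2-C3-C9-C1, and the whole pyridinone rides on it through O4. What happens here is a cyclohexane ring passing out of its chair. The substituents occupy a consecutive run of ring atoms: O4 on C6, the methyl carbon C5 on C1 and the methyl carbon C7 on C9, while C2, C3 and C8 carry only hydrogens. A neural network potential named OrbMol v2 supplied the energies and geometries. The drawing fixes the configuration at C6, C1 and C9 and leaves several questions open. How do the groups on these atoms stand in the starting chair? Which form does the ring reach? How far does its pucker change along the way? How high does the barrier lie, and where does the end lie relative to the start? O4 on C6 is equatorial, C7 on C9 is equatorial and C5 on C1 is equatorial in the starting chair. The ring sets out as a chair and ends as a twist-boat. The potential was fitted to ωB97M-V with def2-TZVPD. The total pucker of the ring is 0.57 Å in the chair, 0.57 Å at the top of the barrier and 0.79 Å in the twist-boat. Gas-phase electronic energy is meant, measured from the starting form. The passage out of the chair crosses a barrier of 10.5 kcal/mol. The path was traced from one initial conformer. The end lies 4.6 kcal/mol above the start. The twist-boat faces 5.9 kcal/mol for the reverse step. The opposite chair lies beyond this step and was left out.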